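`O=[c:1]1[o:7][n:8][c:2](-[c:3]2ccc(-c3ccccc3Cl)cc2)[o:4]1`

Look at what sits on the reacting atoms as you see them drawn: C2 carries a benzene ring through C3, and C1 carries a carbonyl oxygen. Here is the whole step: `O=[c:1]1[o:7][n:8][c:2](-[c:3]2ccc(-c3ccccc3Cl)cc2)[o:4]1>>O=[C:1]=[O:7].Clc1ccccc1-c1cc[c:3]([N:8]=[C:2]=[O:4])cc1`. As drawn, from left to right, this step is a loss of carbon dioxide from a dioxazolone to an isocyanate (the Lossen type). What is the molecule on the left? It is `O=[c:1]1[o:7][n:8][c:2](-[c:3]2ccc(-c3ccccc3Cl)cc2)[o:4]1`, and its five-membered ring holds two carbons, two oxygens and one nitrogen. Inside that ring, C1 is bonded to O4 and O7, N8 to O7, and C2 to N8 and O4. And what do you find on the right? You find two molecules. One is `O=[C:1]=[O:7]`, carbon dioxide, made up of C1, O7 and the carbonyl oxygen. The other is `[O:4]=[C:2]=[N:8][c:3]1ccc(-c2ccccc2Cl)cc1`, the isocyanate, in which N8, C2 and O4 form a chain attached to C3. Which bonds are new, and which are gone? One bond is new, C3-N8: C3 passes from C2 to N8. Three bonds are gone: C3-C2, N8-O7 and C1-O4. C2-O4 rises to a double bond, and O7-C1 rises to a double bond. What else sits at C3? C3 belongs to a benzene ring, and para to C3 on that ring stands a second benzene ring. You will find a chlorine on that second ring, on the carbon next to the one that joins the two rings. Electronic energies in the gas phase are used throughout; a reaction energy is the difference between the separate, relaxed molecules of the two sides; the geometries come from B3LYP-D3(BJ)/def2-SVP and stay the same at both levels. This step's reaction energy reads -40.9 kcal/mol at B3LYP-D3(BJ)/def2-SVP and -44.6 kcal/mol at B3LYP-D3(BJ)/def2-TZVP: the reaction energy shifts by -3.7 kcal/mol. Within the class, over 256 counted steps, the median shift is -3.9 kcal/mol and eight of ten fall between -4.5 kcal/mol and -3.5 kcal/mol; this step, one of those counted, lies inside that span. With a further step of this class in hand, take 3.9 kcal/mol off its reaction energy at B3LYP-D3(BJ)/def2-SVP to estimate the one at B3LYP-D3(BJ)/def2-TZVP, allowing 0.6 kcal/mol, that span's farthest reach from its median; that margin is on the change of level alone. This step by the rule: -40.9 kcal/mol less 3.9 kcal/mol comes to -44.8 kcal/mol; the calculation at B3LYP-D3(BJ)/def2-TZVP has -44.6 kcal/mol, 0.2 kcal/mol away, inside the margin.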